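Which bonds form and break in the step `C[C:9]#[CH:7].Clc1cccc([S:8][OH:6])c1>>C[C:9](=[CH2:7])[S@:8](c1cccc(Cl)c1)=[O:6]`, and between which atoms?

In the alkyne `[CH:7]#[C:9]C`, a methyl group sits on the internal carbon C9 and one hydrogen on the terminal carbon C7. In the sulfenic acid `[OH:6][S:8]c1cccc(Cl)c1`, sulfur S8 bears a phenyl ring with chlorine meta to the sulfur, and its oxygen O6 bears the hydrogen H6. The step drawn here, read from left to right, is a syn addition of a sulfenic acid to an alkyne over five centres, giving the vinyl sulfoxide.

The product side is one molecule, `[CH2:7]=[C:9](C)[S@@:8](=[O:6])c1cccc(Cl)c1`, and every atom of the two reactants stands in it, with no separate fragment left over. Two bonds are new there. C7-H6 forms, which gives the terminal carbon C7 two hydrogens, a methylene end. C9-S8 forms at the internal carbon, the one with the methyl group. One bond is gone: O6-H6 breaks, and O6 carries no hydrogen in the product. C7-C9 is drawn as a triple bond in the alkyne and as a double bond in the product. The sulfur-oxygen bond is drawn single in the acid and double in the sulfoxide. With two hydrogens on C7, the new alkene has no cis or trans form as drawn. The drawing gives S8 in the product one definite configuration of its two.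

For both reaction energies the reactant side's energy is taken off the product side's: a difference between the separate, relaxed molecules of the two sides; in this class two molecules become one; energies, geometries and harmonic frequencies alike come from B3LYP-D3(BJ)/def2-SVP, gas phase; free energies are for ideal gases at 298.15 K, each species at 1 atm. This step's reaction energy: -24.3 kcal/mol in electronic energy, -10.2 kcal/mol in free energy; the correction is +14.1 kcal/mol. Two molecules end as one, so free motion has turned into vibration: the entropy term alone comes to +12.1 kcal/mol; the remaining +2.0 kcal/mol of the correction comes from zero-point energy and thermal enthalpy. Over 22,021 computed steps of every class in which two molecules become one (up to 28 non-hydrogen atoms), +18.1 kcal/mol is the median correction, and from +16.1 kcal/mol to +19.7 kcal/mol lie four in five; a step of an unknown class can go by this: add 18.1 kcal/mol to its electronic reaction energy, give or take 2.0 kcal/mol. That count is mostly of cycloadditions, though, and a whole class of any kind can lie outside its margin, often at about 15 kcal/mol. The 289 steps counted for this class have their median correction at +15.2 kcal/mol, and four in five of the corrections lie between +14.0 kcal/mol and +16.5 kcal/mol; this step lies inside that range. For a further step of the class: add 15.2 kcal/mol to its electronic reaction energy to obtain the one in free energy; margin 1.3 kcal/mol (how far that range reaches from its median); a margin here is on the correction alone, not on the reaction energy's own accuracy. Here the rule by the count of molecules yields -6.2 kcal/mol and the calculation -10.2 kcal/mol: a gap of 4.0 kcal/mol, outside that rule's margin of 2.0 kcal/mol. With the class's median instead, -24.3 kcal/mol plus 15.2 kcal/mol makes -9.1 kcal/mol, 1.1 kcal/mol away from the computed -10.2 kcal/mol, inside the class's margin of 1.3 kcal/mol; of the two the class's rule lands nearer.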